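`C[Si](C)(C)[N:4]=[N+:9]=[N-:5].CN(C)[CH:2]=[CH2:6]`

Two bonds have to be made: N4-C6 forms and N5-C2 forms. No bond is cut outright. The partners are the silyl azide `C[Si](C)(C)[N:4]=[N+:9]=[N-:5]` and the enamine `CN(C)[CH:2]=[CH2:6]`. N4 carries the trimethylsilyl group, and C2 carries the dimethylamino group. N9 links N4 and N5, and C2 is joined to C6, so a ring closes, and the product is `CN(C)[C@H:2]1[N:5]=[N:9][N:4]([Si](C)(C)C)[CH2:6]1`. At the transition state the reacting atoms form a ring of five atoms.

How high is the barrier? Before any figure can be trusted, what has to be known is which energy it is, and from where it is counted. The convention comes before any value: energies are given in electronic energy at ωB97M-V/def2-TZVP//B3LYP-D3(BJ)/def2-SVP in the gas phase, unless something else is named, and a barrier is counted from the separated molecules. With that fixed, the calculation gives a barrier in electronic energy above the separated molecules at ωB97M-V/def2-TZVP//B3LYP-D3(BJ)/def2-SVP in the gas phase that comes to 26.9 kcal/mol.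

What does the vibrational ground level change? With that correction the saddle point has a barrier in electronic energy with zero-point energy above the separated molecules at ωB97M-V/def2-TZVP//B3LYP-D3(BJ)/def2-SVP in the gas phase that comes to 27.7 kcal/mol. And the thermal terms? The next kind to quote is a barrier in enthalpy above the separated molecules at ωB97M-V/def2-TZVP//B3LYP-D3(BJ)/def2-SVP in the gas phase that comes to 27.2 kcal/mol.

The free energy of activation is the free energy of the saddle point counted from the chosen zero. For this pair the computed value is a barrier in free energy (harmonic, 1 atm) above the separated molecules at ωB97M-V/def2-TZVP//B3LYP-D3(BJ)/def2-SVP in the gas phase that comes to 40.4 kcal/mol. How are the soft vibrations handled? Treated in the other way, they lead to a barrier in free energy (low modes after Grimme, 1 atm) above the separated molecules at ωB97M-V/def2-TZVP//B3LYP-D3(BJ)/def2-SVP in the gas phase that comes to 41.3 kcal/mol. Which standard state is meant? Changing it alone yields a barrier in free energy (harmonic, 1 M) above the separated molecules at ωB97M-V/def2-TZVP//B3LYP-D3(BJ)/def2-SVP in the gas phase that comes to 38.5 kcal/mol, and with both changes the result is a barrier in free energy (low modes after Grimme, 1 M) above the separated molecules at ωB97M-V/def2-TZVP//B3LYP-D3(BJ)/def2-SVP in the gas phase that comes to 39.4 kcal/mol.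

One question remains: from where is the count taken? The two molecules can meet in a complex ahead of the saddle point, and that complex is a second starting point. From there the optimised structures show a barrier in electronic energy above the complex of the two partners at ωB97M-V/def2-TZVP//B3LYP-D3(BJ)/def2-SVP in the gas phase that comes to 31.0 kcal/mol. The free energy from the same zero is a barrier in free energy (harmonic, 1 atm) above the complex of the two partners at ωB97M-V/def2-TZVP//B3LYP-D3(BJ)/def2-SVP in the gas phase that comes to 33.6 kcal/mol. How far apart do the two zeros lie at the level of the geometries? There, counted from the complex of the two partners the barrier in electronic energy at B3LYP-D3(BJ)/def2-SVP in the gas phase is 6.2 kcal/mol higher than counted from the separated molecules. One caution: in a basis of this size each partner borrows the other's basis functions once the two are close, which lowers the complex and the transition state by a few kcal/mol against the separated molecules (basis-set superposition).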